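`Clc1cccc([C:6]2=[CH:8][C@H:11]3[CH:3]=[CH:5][C@@H:4]2[CH2:10][CH2:1]3)c1`

A chlorophenyl group sits on C6, which is doubly bonded to C8 and singly bonded to the bridgehead C4. The other bridgehead, C11, is bonded to C8, C3 and C1. A second double bond joins C3 and C5, and a saturated bridge of two methylene carbons, C10 and C1, links the bridgeheads. The whole change is drawn as `Clc1cccc([C:6]2=[CH:8][C@H:11]3[CH:3]=[CH:5][C@@H:4]2[CH2:10][CH2:1]3)c1>>Clc1cccc(-[c:6]2[cH:8][cH:11][cH:3][cH:5][cH:4]2)c1.[CH2:10]=[CH2:1]`. The step drawn here, read from left to right, is a retro-Diels-Alder loss of an alkene from a bicyclooctadiene to an arene. The bonds C11-C1 and C4-C10 break, C10 and C1 leave as the alkene, and C6, C8, C11, C3, C5 and C4 remain as the ring of the arene.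

From these structures, the forecaster reasoned that formation of the aromatic ring should offset the loss of the two single bonds. The forecaster judged that the chlorophenyl group should shift the barrier only slightly. It reasoned that exchanging the bicyclic cage for an arene and an alkene should release energy.

What follows is electronic energy at ωB97M-V/def2-TZVP on geometries from B3LYP-D3(BJ)/def2-SVP in the gas phase wherever nothing else is named, with each barrier counted from the reactant at its lowest located minimum. The calculation finds a barrier of 35.6 kcal/mol in electronic energy above the reactant at its lowest located minimum at ωB97M-V/def2-TZVP//B3LYP-D3(BJ)/def2-SVP in the gas phase. The blind forecast of 35.0 kcal/mol for the barrier in electronic energy above the reactant at its lowest located minimum at ωB97M-V/def2-TZVP//B3LYP-D3(BJ)/def2-SVP in the gas phase lies 0.6 kcal/mol under the calculated value and counts as a hit.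

The first correction brings a barrier of 32.8 kcal/mol in electronic energy with zero-point energy above the reactant at its lowest located minimum at ωB97M-V/def2-TZVP//B3LYP-D3(BJ)/def2-SVP in the gas phase. Going from electronic energy to electronic energy with zero-point energy at B3LYP-D3(BJ)/def2-SVP in the gas phase lowers the barrier, counted from the reactant at its lowest located minimum, by 2.8 kcal/mol. The next kind of energy yields a barrier of 33.2 kcal/mol in enthalpy above the reactant at its lowest located minimum at ωB97M-V/def2-TZVP//B3LYP-D3(BJ)/def2-SVP in the gas phase. In the same way, going from electronic energy to enthalpy at B3LYP-D3(BJ)/def2-SVP in the gas phase lowers the barrier, counted from the reactant at its lowest located minimum, by 2.4 kcal/mol. Free energy then enters with a barrier of 32.5 kcal/mol in free energy (harmonic, 1 atm) above the reactant at its lowest located minimum at ωB97M-V/def2-TZVP//B3LYP-D3(BJ)/def2-SVP in the gas phase. Going from electronic energy to free energy (harmonic, 1 atm) at B3LYP-D3(BJ)/def2-SVP in the gas phase lowers the barrier, counted from the reactant at its lowest located minimum, by 3.0 kcal/mol. The treatment of the low modes gives a barrier of 32.6 kcal/mol in free energy (low modes after Grimme, 1 atm) above the reactant at its lowest located minimum at ωB97M-V/def2-TZVP//B3LYP-D3(BJ)/def2-SVP in the gas phase. A standard state names the reference concentration of a dissolved species, or the reference pressure of a gas, to which a free energy is referred. Changing the standard state brings a barrier of 32.5 kcal/mol in free energy (harmonic, 1 M) above the reactant at its lowest located minimum at ωB97M-V/def2-TZVP//B3LYP-D3(BJ)/def2-SVP in the gas phase and a barrier of 32.6 kcal/mol in free energy (low modes after Grimme, 1 M) above the reactant at its lowest located minimum at ωB97M-V/def2-TZVP//B3LYP-D3(BJ)/def2-SVP in the gas phase.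

The starting point of the count is a separate choice. Counting from the other zero yields a barrier of 35.5 kcal/mol in electronic energy above the minimum at the reactant end of the path at ωB97M-V/def2-TZVP//B3LYP-D3(BJ)/def2-SVP in the gas phase.

Beyond the saddle point lies the outcome of the step. The path ends with a reaction energy in electronic energy between the minima at the two ends of the path at ωB97M-V/def2-TZVP//B3LYP-D3(BJ)/def2-SVP in the gas phase that comes to -1.0 kcal/mol. The geometry method yields a reaction energy in electronic energy between the minima at the two ends of the path at B3LYP-D3(BJ)/def2-SVP in the gas phase that comes to -5.2 kcal/mol. The separated products show a reaction energy in electronic energy between the separate, relaxed molecules of the two sides at ωB97M-V/def2-TZVP//B3LYP-D3(BJ)/def2-SVP in the gas phase that comes to 1.5 kcal/mol. The blind forecast of -20.0 kcal/mol for the reaction energy in electronic energy between the separate, relaxed molecules of the two sides at ωB97M-V/def2-TZVP//B3LYP-D3(BJ)/def2-SVP in the gas phase lies 21.5 kcal/mol under the calculated value.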